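Student: Could you take me through this step atom by atom, and then tell me what margin to keep on a further step like it?

Tutor: Begin with the groups on and next to the reacting atoms in the step as drawn, `CC[N+:7](=[CH2:3])[O-:4].O=C1OC[CH:6]=[CH:5]1>>CC[N:7]1[CH2:3][C@H:6]2COC(=O)[C@H:5]2[O:4]1`. As drawn, from left to right, this step is a 1,3-dipolar cycloaddition of a nitrone to an alkene. The nitrone on the left carries an ethyl group on N7, which bears the positive charge. N7 is double-bonded to C3, a methylene end, and single-bonded to O4, which bears the negative charge. Its partner is a five-membered lactone ring, and C5 and C6 are the two carbons of its double bond, each with one hydrogen. C5 stands next to the carbonyl carbon of the ester group, and C6 stands next to the ring methylene, which is bonded to the ring oxygen. On the right is one molecule, with two new bonds: C3-C6 forms, joining the methylene end to C6, and O4-C5 forms, joining the nitrone oxygen to the carbon beside the carbonyl. C3-N7 drops to a single bond, and C6-C5 drops to a single bond. A new five-membered ring holds N7, C3, C6, C5 and O4, and it shares C6-C5 with the lactone ring. Both formal charges are gone from the product, and C5 and C6 are drawn as stereocentres.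

One set of geometries, optimised at B3LYP-D3(BJ)/def2-SVP, serves both levels; a reaction energy is the difference between the separate, relaxed molecules of the two sides; all energies are electronic energies in the gas phase. From M06-2X/def2-TZVP to ωB97M-V/def2-TZVP this step's reaction energy goes from -28.1 kcal/mol to -30.1 kcal/mol, a shift of -2.0 kcal/mol. Among the 482 steps counted for this class, the shift has a median of -1.6 kcal/mol, eight of ten from -2.5 kcal/mol to -0.8 kcal/mol; this step is among those counted and lies inside that span. For a further step of this class, take 1.6 kcal/mol off its reaction energy at M06-2X/def2-TZVP to estimate the one at ωB97M-V/def2-TZVP, usually to within 0.9 kcal/mol, as far as that span reaches from the median; that margin is on the change of level alone. Worked on this step, -28.1 kcal/mol less 1.6 kcal/mol makes -29.7 kcal/mol; at ωB97M-V/def2-TZVP the calculation gives -30.1 kcal/mol, a gap of 0.4 kcal/mol, inside the margin.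

How often such an estimate holds was counted on some computed cases of the class; for further cases it may hold less often.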